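`COC(O)N[CH2:6][CH2:4][NH2:5]`

C6-H4 has to form. C4-H4 and C6-C4 have to break, all in this reaction: `COC(O)N[CH2:6][CH2:4][NH2:5]>>[NH2+:5]=[CH-:4].COC(O)N[CH3:6]`. This step is classed by the bonds that change in it: a carbon-hydrogen bond forms, a carbon-carbon bond breaks, a carbon-hydrogen bond breaks and a carbon-nitrogen single bond becomes a double bond; the other members are steps that start from one molecule, taken from two public data sets and computed anew, that share this pattern. In the steps of one class the same bonds change and the same ones share an atom; the members have at most 10 non-hydrogen atoms.

The starting molecule is an open chain. At one end stands a carbon that carries a methoxy group, a hydroxyl group, one hydrogen and an unlabelled nitrogen. That nitrogen bears one hydrogen and links the chain to C6, a methylene carbon. C6 is bonded to C4, a second methylene carbon, and C4 carries the amino nitrogen N5 with its two hydrogens. H4 is one of the two hydrogens on C4. In this step C4-H4 breaks and C6-H4 forms, with H4 ending up on C6. C6-C4 breaks in the same step, which gives two molecules from one. At the saddle point three of the four named atoms form a ring and the fourth lies outside it. C4-N5 rises to a double bond. In that product C4 bears one hydrogen and a formal negative charge, and N5 bears two hydrogens and a formal positive charge. The other product has C6 as a methyl group on the unlabelled nitrogen.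

Measured from the minimum at the reactant end of the path, the two barriers share one level, B3LYP-D3(BJ)/def2-SVP in the gas phase, which also gave geometries and harmonic frequencies; in this class one molecule passes through the saddle point. To the electronic barrier is added the change in zero-point energy, the energy that a molecule's vibrations keep even at absolute zero. This step's barrier is 73.9 kcal/mol in electronic energy and 68.8 kcal/mol with zero-point energy: a correction of -5.1 kcal/mol. 89 of this class's steps give a median correction of -5.0 kcal/mol; their middle four fifths span -5.6 kcal/mol to -4.2 kcal/mol; the step told here lies inside that range. The rule to carry over: electronic barrier less 5.0 kcal/mol gives the barrier with zero-point energy, within 0.8 kcal/mol for at least four in five counted steps. 73.9 kcal/mol less 5.0 kcal/mol leaves 68.9 kcal/mol; computed: 68.8 kcal/mol; the gap, 0.1 kcal/mol, lies inside the margin. With the geometries unchanged, a better level, ωB97M-V/def2-TZVP, gives this step an electronic barrier of 81.6 kcal/mol.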